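Start with the two molecules as drawn. In `COC(=O)[C:9](C#N)=[N+:3]=[N-:5]` the carbon C9 carries a methyl ester group and a cyano group, and it is joined to N3, which is joined in turn to the terminal nitrogen N5. N3 is drawn with a positive formal charge, N5 with a negative one. The other molecule, `C1CC1[C:1]#[CH:6]`, is a terminal alkyne: C1 bears a cyclopropyl ring, C6 bears only a hydrogen.

The product `COC(=O)[C@@:9]1(C#N)[N:3]=[N:5][C:1](C2CC2)=[CH:6]1` tells which ends meet. C9-C6 forms and N5-C1 forms. C9 keeps its ester and cyano groups, and the cyclopropyl group ends up on the carbon next to nitrogen. Within the alkyne, C6-C1 drops to a double bond, and within the diazo compound, C9-N3 drops to a single bond. At the saddle point the reacting atoms C9, N3, N5, C1 and C6 form a ring of five atoms, and the calculation has the ester carbonyl group s-trans to the reacting C9-N3 double bond.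

How high is the barrier for joining these two molecules, and how does the number depend on the level that is asked? A convention comes before any energy: what follows is electronic energy at B3LYP-D3(BJ)/def2-SVP in the gas phase wherever nothing else is named, with each barrier counted from the separated molecules. The geometries of the saddle point and of the minima on both sides were optimised at that level, and every other level is a single point on them.

At the geometry's own level the climb comes out as a barrier of 16.6 kcal/mol in electronic energy above the separated molecules at B3LYP-D3(BJ)/def2-SVP in the gas phase. For the product side the same calculation finds a reaction energy of -40.0 kcal/mol in electronic energy between the separate, relaxed molecules of the two sides at B3LYP-D3(BJ)/def2-SVP in the gas phase.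

Next, the same functional with the dispersion term left out. Here the result is a barrier of 23.5 kcal/mol in electronic energy above the separated molecules at B3LYP/def2-SVP//B3LYP-D3(BJ)/def2-SVP in the gas phase. The ring closure comes with a reaction energy of -32.9 kcal/mol in electronic energy between the separate, relaxed molecules of the two sides at B3LYP/def2-SVP//B3LYP-D3(BJ)/def2-SVP in the gas phase. As for the correction itself, at B3LYP-D3(BJ)/def2-SVP, in electronic energy, the D3(BJ) dispersion term lowers the barrier, counted from the separated molecules, by 7.0 kcal/mol.

Then the other functional, with the correction kept. The computed values are a barrier of 16.1 kcal/mol in electronic energy above the separated molecules at PBE0-D3(BJ)/def2-SVP//B3LYP-D3(BJ)/def2-SVP in the gas phase and a reaction energy of -48.0 kcal/mol in electronic energy between the separate, relaxed molecules of the two sides at PBE0-D3(BJ)/def2-SVP//B3LYP-D3(BJ)/def2-SVP in the gas phase. Set against B3LYP-D3(BJ)/def2-SVP, PBE0-D3(BJ)/def2-SVP//B3LYP-D3(BJ)/def2-SVP moves the barrier, counted from the separated molecules, by 0.5 kcal/mol, which counts as about the same, both in electronic energy in the gas phase.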